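Start with the drawing, since everything else has to answer to it: `[CH2:6]=[S+:9][O-:5].C[C:1]#[C:8]c1ccc([N+](=O)[O-])cc1>>C[C:1]1=[C:8](c2ccc([N+](=O)[O-])cc2)[O:5][S:9][CH2:6]1`. What sits on the atoms that react? On the alkyne, C1 carries a methyl group and C8 carries a nitrophenyl ring. On the other partner, the methylene carbon C6 is bonded to S9, which bears a formal positive charge, and S9 is bonded to O5, which bears a formal negative charge. Which bonds have to change? Two bonds form, C6-C1 and O5-C8. C6-S9 drops to a single bond, and the triple bond between C1 and C8 appears as a double bond in the product. The product ring, as drawn, has five atoms.

As drawn, from left to right, this step is a 1,3-dipolar cycloaddition of a sulfine (a thiocarbonyl oxide) to an alkyne.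

How high should the climb be? The forecaster judged the sulfine a moderate dipole. The forecaster reasoned that the electron-poor aryl group on the alkyne should bring the barrier down somewhat. How much energy should the step give back? The forecaster reasoned that trading two pi bonds for two new sigma bonds should release energy. It expected the new double bond to gain from conjugation with the nitrophenyl ring. It expected the weak sulfur-oxygen single bond in the ring to temper that release.

A number means little until its terms are known, and here the level is ωB97M-V/def2-TZVP//B3LYP-D3(BJ)/def2-SVP in the gas phase and the energies are given in electronic energy, unless something else is named; a barrier is counted from the separated molecules. What, then, does the saddle point cost? The calculation arrives at a barrier in electronic energy above the separated molecules at ωB97M-V/def2-TZVP//B3LYP-D3(BJ)/def2-SVP in the gas phase that comes to 23.2 kcal/mol. The blind forecast of 21.0 kcal/mol for the barrier in electronic energy above the separated molecules at ωB97M-V/def2-TZVP//B3LYP-D3(BJ)/def2-SVP in the gas phase lies 2.2 kcal/mol under the calculated value.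

Can that figure be trusted apart from the method behind it? A sceptic asks what the same structures give under other methods. With the saddle point and the minima on both sides kept as optimised at B3LYP-D3(BJ)/def2-SVP, the barrier in electronic energy above the separated molecules in the gas phase comes to 12.0 kcal/mol at B3LYP-D3(BJ)/def2-SVP, 18.8 kcal/mol at B3LYP/6-31G(d), 17.0 kcal/mol at M06-2X/6-31G(d), 22.7 kcal/mol at M06-2X/def2-TZVP and 23.2 kcal/mol at ωB97M-V/def2-TZVP. How far does each of these stand from the starting figure? Set against B3LYP-D3(BJ)/def2-SVP, B3LYP/6-31G(d)//B3LYP-D3(BJ)/def2-SVP raises the barrier, counted from the separated molecules, by 6.7 kcal/mol, both in electronic energy in the gas phase. The comparison goes on: set against B3LYP-D3(BJ)/def2-SVP, M06-2X/6-31G(d)//B3LYP-D3(BJ)/def2-SVP raises the barrier, counted from the separated molecules, by 5.0 kcal/mol, both in electronic energy in the gas phase. And for the third of these levels, set against B3LYP-D3(BJ)/def2-SVP, M06-2X/def2-TZVP//B3LYP-D3(BJ)/def2-SVP raises the barrier, counted from the separated molecules, by 10.7 kcal/mol, both in electronic energy in the gas phase.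

Where does the step lead once the ring has closed? The step delivers a reaction energy of -45.2 kcal/mol in electronic energy between the minima at the two ends of the path at ωB97M-V/def2-TZVP//B3LYP-D3(BJ)/def2-SVP in the gas phase. The same path shows a reaction energy of -53.7 kcal/mol in electronic energy between the minima at the two ends of the path at B3LYP-D3(BJ)/def2-SVP in the gas phase. The two sides also show a reaction energy of -49.0 kcal/mol in electronic energy between the separate, relaxed molecules of the two sides at ωB97M-V/def2-TZVP//B3LYP-D3(BJ)/def2-SVP in the gas phase. The blind forecast of -36.0 kcal/mol for the reaction energy in electronic energy between the separate, relaxed molecules of the two sides at ωB97M-V/def2-TZVP//B3LYP-D3(BJ)/def2-SVP in the gas phase lies 13.0 kcal/mol over the calculated value.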